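Let us put the step on the board: `C[CH:4]=[CH2:2].CN[CH2:3][NH2:5]>>[H]/[N:5]=[CH:3]\NC.C[CH2:4][CH3:2]`. Two bonds have to form, C4-H3 and C2-H5, and two have to break, H3-C3 and H5-N5. Read the atoms off the drawing. On the left, C4 and C2 are the doubly bonded pair of the alkene: C4 carries the methyl group, and C2 is the methylene end. In the other molecule, C3 carries N5 and also a second nitrogen, the one with the methyl group. So H3 travels from C3 to C4, and H5 travels from N5 to C2. C3-N5 rises to a double bond, and C4-C2 drops to a single bond. Both hydrogens change partners in the same step, and at the saddle point the reacting atoms form a ring of six atoms.

We optimise the saddle point and the minima on both sides at B3LYP-D3(BJ)/def2-SVP. Every other level on our board is a single point on those geometries. One convention for the whole discussion: energies are given in electronic energy at B3LYP-D3(BJ)/def2-SVP in the gas phase, unless something else is named, and a barrier is counted from the separated molecules.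

Now the questions we can put. How high is this saddle point at each level? How many kilocalories separate one level from another for this one step?

We take the shifts before the barriers. Our first stop is the dispersion term: in the calculation, at B3LYP-D3(BJ)/def2-SVP, in electronic energy, the D3(BJ) dispersion term lowers the barrier, counted from the separated molecules, by 5.1 kcal/mol. Our second stop is a change of both functional and basis set, and here the calculation finds that in electronic energy in the gas phase, the change from B3LYP-D3(BJ)/def2-SVP to ωB97M-V/def2-TZVP//B3LYP-D3(BJ)/def2-SVP raises the barrier, counted from the separated molecules, by 10.6 kcal/mol.

Now for the barriers themselves, beginning with the level of the geometry and keeping the same order of levels: the barrier in electronic energy above the separated molecules in the gas phase, always with the saddle point and the minima on both sides as optimised at B3LYP-D3(BJ)/def2-SVP, comes to 36.0 kcal/mol at B3LYP-D3(BJ)/def2-SVP, 41.1 kcal/mol at B3LYP/def2-SVP and 46.6 kcal/mol at ωB97M-V/def2-TZVP.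

The two sides of the equation still need their own entry on the board. How far apart do the relaxed molecules on the left and on the right lie? The calculation gives a reaction energy of -19.2 kcal/mol in electronic energy between the separate, relaxed molecules of the two sides at B3LYP-D3(BJ)/def2-SVP in the gas phase. Beside it we write a reaction energy of -19.3 kcal/mol in electronic energy between the separate, relaxed molecules of the two sides at B3LYP/def2-SVP//B3LYP-D3(BJ)/def2-SVP in the gas phase. The remaining entry is a reaction energy of -17.2 kcal/mol in electronic energy between the separate, relaxed molecules of the two sides at ωB97M-V/def2-TZVP//B3LYP-D3(BJ)/def2-SVP in the gas phase.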